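In `c1cncc([C:9]2=[CH:6][CH2:5]O[CH2:8]2)c1>>c1cncc(-[c:9]2[cH:6][cH:5]o[cH:8]2)c1.[H][H]`, the ring oxygen stands between C5 and C8, the two ring carbons that give up hydrogen, and a pyridyl group sits on C9, the ring neighbour of C8. The step drawn here, read from left to right, is a loss of dihydrogen from a five-membered ring (a 1,4-elimination across the ring). The reactant `[CH:6]1=[C:9](c2cccnc2)[CH2:8]O[CH2:5]1` is a dihydrofuran: a ring of five atoms, one oxygen and four carbons, with a single carbon-carbon double bond, C9-C6. C5 and C8 are ring methylene carbons, each bonded to the oxygen and each carrying two hydrogens; H5 is one of the pair on C5, and H8 is one of the pair on C8. The other ring neighbour of C5 is C6, which carries one hydrogen. C9 carries no hydrogen. Its substituent is the pyridine ring, joined through a ring carbon that is separated from the pyridine nitrogen by one further carbon. Two bonds break, C5-H5 and H8-C8, and one new bond forms, H8-H5, which gives the dihydrogen molecule `[H][H]`. Within the five-membered ring, C8-C9 rises to a double bond, C6-C5 rises to a double bond, and C9-C6 drops to a single bond. The product `c1cncc(-[c:9]2[cH:6][cH:5]o[cH:8]2)c1` is a furan with the pyridyl group on C9 and one hydrogen on each of C5 and C8. The oxygen keeps its bonds to C5 and C8, and the pyridine ring stays as drawn. Barriers from the reactant at its lowest located minimum, in electronic energy, in the gas phase, on geometries optimised at B3LYP-D3(BJ)/def2-SVP. From B3LYP/def2-SVP to B3LYP-D3(BJ)/def2-SVP this step's barrier goes from 52.5 kcal/mol to 51.4 kcal/mol: by -1.1 kcal/mol. Over 149 steps of the class, computed alike, that change has a median of -1.5 kcal/mol; its middle eight tenths run from -2.1 kcal/mol to -0.9 kcal/mol: this step lies inside that span. For a next step of this class computed alike: add the class's median to the barrier at B3LYP/def2-SVP and allow for 0.6 kcal/mol: so near the sum came to the barrier at B3LYP-D3(BJ)/def2-SVP in eight of ten or more of these steps. Held against this step: the sum, 51.0 kcal/mol, lies 0.4 kcal/mol from the barrier at B3LYP-D3(BJ)/def2-SVP, 51.4 kcal/mol: inside the allowance.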